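The forecaster could see the structures and the bonds that change, and it could see no number of the calculation. The reaction as drawn is `C=[C:2](C)/[N:6]=[C:5](/C)[CH:1]=O>>C[C:5]#[N:6].C=[C:2](C)[CH:1]=O`. C1 is the formyl carbon, joined to C5 in the reactant. C5 carries a methyl group and is double-bonded to N6, and N6 is joined to C2, which bears a methyl group and a methylene end. C2-C1 forms, C5-C1 breaks and C2-N6 breaks, while C5-N6 stands as a triple bond in the nitrile. The reacting atoms form a ring of four atoms at the transition state.

What does it cost to hold a carbon between C5 and C2? The forecaster reasoned that C1 would be partly bonded to both with neither bond good. It expected the carbonyl group on C1 to ease that cost somewhat. It also expected help from the nitrogen lone pair, which should already be aligned to build the nitrile. From that balance the forecaster inferred a figure for the barrier. The forecaster expected both breaking bonds to be stretched beyond a normal single bond at the transition state. C2-N6 should be a little less stretched than C5-C1 because the nitrile pi system should already be forming. The forecaster reasoned that so downhill a step should have no late transition state, and that the position would be central.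

Is there a saddle point for one motion of these atoms? The optimised structure has a single imaginary frequency of 947i cm-1, and the path has a single stage.

How much energy does the step take? The terms must be fixed before any energy is weighed: unless something else is named, an energy here is an electronic energy at M06-2X/def2-TZVP on geometries from B3LYP-D3(BJ)/def2-SVP in the gas phase, and a barrier is counted from the minimum at the reactant end of the path. For the whole step the calculation arrives at a reaction energy in electronic energy between the minima at the two ends of the path at M06-2X/def2-TZVP//B3LYP-D3(BJ)/def2-SVP in the gas phase that comes to -9.8 kcal/mol. The climb itself requires a barrier in electronic energy above the minimum at the reactant end of the path at M06-2X/def2-TZVP//B3LYP-D3(BJ)/def2-SVP in the gas phase that comes to 85.9 kcal/mol. The blind forecast of 42.0 kcal/mol for the barrier in electronic energy above the minimum at the reactant end of the path at M06-2X/def2-TZVP//B3LYP-D3(BJ)/def2-SVP in the gas phase came out 43.9 kcal/mol too low.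

Where do the atoms stand at the top? For the breaking bond at C5, the path has C5-C1 measuring 1.52 Å at the reactant end of the path and C5-C1 measuring 1.59 Å at the transition state. The forecast of 1.98 Å for C5-C1 came out 0.39 Å too long. The other breaking bond has C2-N6 measuring 1.41 Å at the reactant end of the path and C2-N6 measuring 1.98 Å at the transition state. The forecast of 1.90 Å for C2-N6 came out 0.08 Å too short, which counts as a hit. The guess that C2-N6 would be a little less stretched than C5-C1 does not hold: it is the more stretched of the two.

And the new bond? The computed path gives C2-C1 measuring 1.76 Å and C2-C1 measuring 1.48 Å at the product end of the path. C2-C1 at the transition state, 1.76 Å, is longer than C5-C1, 1.59 Å.

Lengths leave open how much bonding remains, and that needs a measure of its own: charges are IAO charges and bond orders are Wiberg bond orders in the IAO basis, at B3LYP-D3(BJ)/def2-SVP. The saddle point has C2-C1 with a bond order of 0.65 at the transition state, C5-C1 with a bond order of 0.77 and C2-N6 with a bond order of 0.41. The fourth side of the ring has C5-N6 with a bond order of 2.01. The bond order of C5-C1 at the transition state, 0.77, is larger than that of C2-N6, 0.41.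

How much of each change has been made? C2-C1 has made 62% of its change in bond order at the transition state; C5-C1 has made 20% of its change in bond order; C2-N6 has made 62% of its change in bond order. At the transition state, C5-C1 is less advanced than C2-C1, and at the transition state, C2-N6 is further along than C5-C1. Along the path C2-C1 changes before C5-C1.

What does the imaginary mode carry? Of the stretching of the three forming and breaking bonds in the imaginary mode, C2-C1 makes up 50%; of the stretching of the three forming and breaking bonds in the imaginary mode, C5-C1 makes up 29%; of the stretching of the three forming and breaking bonds in the imaginary mode, C2-N6 makes up 20%.

What happens to the charge at the carbon that gains C1? The calculation has C2 with a charge of 0.13 e at the reactant end of the path and C2 with a charge of 0.04 e at the transition state.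

There remains the position of the transition state. The calculation reports a synchronicity of 0.71 at the transition state, and the three forming and breaking bonds have made 48% of their change in bond order on average at the transition state. The blind forecast that the transition state would be central holds: this is a central transition state.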